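The step is drawn as `CC[N:5](/[CH:1]=[N:7]/C(F)(F)F)[C:9](C)=O>>CC/[N:5]=[CH:1]/[N:7](C(F)(F)F)[C:9](C)=O`. On the left, N5 carries an ethyl group and an acetyl group whose carbonyl carbon is C9. N5 is also joined to C1, a carbon with one hydrogen, and C1 is double-bonded to N7. N7 carries a trifluoromethyl group.

What must change between the two sides? C9-N7 forms and C9-N5 breaks, so the acetyl group passes from N5 to N7. In the same step N5-C1 rises to a double bond and C1-N7 drops to a single bond. The product therefore has the trifluoromethyl group and the acetyl group both on N7, while N5 keeps its ethyl group. The step drawn here, read from left to right, is a 1,3-shift of an acyl group between the two nitrogens of an amidine.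

Where do the structures behind the energies come from? The saddle point and the minima on both sides were optimised at B3LYP-D3(BJ)/def2-SVP in the gas phase. Every other level named below is a single point on those optimised structures.

How high is the saddle point at the geometry's own level? Unless something else is named, barriers are counted from the reactant at its lowest located minimum and given in electronic energy, in the gas phase, at B3LYP-D3(BJ)/def2-SVP. For this acetyl transfer the calculation gives a 41.9 kcal/mol barrier at B3LYP-D3(BJ)/def2-SVP in the gas phase, in electronic energy, above the reactant at its lowest located minimum.

What barrier does each of the other levels give? The series opens with a 42.3 kcal/mol barrier at PBE0-D3(BJ)/def2-SVP//B3LYP-D3(BJ)/def2-SVP in the gas phase, in electronic energy, above the reactant at its lowest located minimum. With the second basis set, the calculation arrives at a 42.4 kcal/mol barrier at PBE0-D3(BJ)/def2-TZVP//B3LYP-D3(BJ)/def2-SVP in the gas phase, in electronic energy, above the reactant at its lowest located minimum. The next single point yields a 43.9 kcal/mol barrier at ωB97M-V/def2-TZVP//B3LYP-D3(BJ)/def2-SVP in the gas phase, in electronic energy, above the reactant at its lowest located minimum. The series closes with a 44.3 kcal/mol barrier at ωB97X-D/def2-TZVP//B3LYP-D3(BJ)/def2-SVP in the gas phase, in electronic energy, above the reactant at its lowest located minimum.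

What separates the two ends of the step, with the acetyl group on N5 and on N7? The geometry's own level gives a 15.2 kcal/mol reaction energy at B3LYP-D3(BJ)/def2-SVP in the gas phase, in electronic energy, between the reactant and the product, each at its lowest located minimum. The single points begin with a 15.4 kcal/mol reaction energy at PBE0-D3(BJ)/def2-SVP//B3LYP-D3(BJ)/def2-SVP in the gas phase, in electronic energy, between the reactant and the product, each at its lowest located minimum. Then comes a 16.9 kcal/mol reaction energy at PBE0-D3(BJ)/def2-TZVP//B3LYP-D3(BJ)/def2-SVP in the gas phase, in electronic energy, between the reactant and the product, each at its lowest located minimum. The third entry is a 15.6 kcal/mol reaction energy at ωB97M-V/def2-TZVP//B3LYP-D3(BJ)/def2-SVP in the gas phase, in electronic energy, between the reactant and the product, each at its lowest located minimum. The last is a 16.7 kcal/mol reaction energy at ωB97X-D/def2-TZVP//B3LYP-D3(BJ)/def2-SVP in the gas phase, in electronic energy, between the reactant and the product, each at its lowest located minimum.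

How far does each barrier lie from the one at the geometry's own level? Two of the single-point levels use one functional with two basis sets, and they come up for comparison in that order. Going from B3LYP-D3(BJ)/def2-SVP to PBE0-D3(BJ)/def2-SVP//B3LYP-D3(BJ)/def2-SVP, in electronic energy in the gas phase, moves the barrier, counted from the reactant at its lowest located minimum, by 0.4 kcal/mol: the two values count as about the same. For the second of this pair, going from B3LYP-D3(BJ)/def2-SVP to PBE0-D3(BJ)/def2-TZVP//B3LYP-D3(BJ)/def2-SVP, in electronic energy in the gas phase, moves the barrier, counted from the reactant at its lowest located minimum, by 0.5 kcal/mol: the two values count as about the same.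

The two remaining levels each use a functional of their own. For the one named third in the series, going from B3LYP-D3(BJ)/def2-SVP to ωB97M-V/def2-TZVP//B3LYP-D3(BJ)/def2-SVP, in electronic energy in the gas phase, raises the barrier, counted from the reactant at its lowest located minimum, by 2.0 kcal/mol. For the one named last, going from B3LYP-D3(BJ)/def2-SVP to ωB97X-D/def2-TZVP//B3LYP-D3(BJ)/def2-SVP, in electronic energy in the gas phase, raises the barrier, counted from the reactant at its lowest located minimum, by 2.4 kcal/mol.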